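Before any energy is believed, it is worth asking what the drawings alone say. The diene `C1C[C:6]([CH:5]=[CH2:7])=[CH:1]C1` has its inner double bond, C6-C1, inside a ring of five carbons, while C5 and the methylene end C7 hang outside that ring as a vinyl group on C6. The partner `O=[N+]([O-])[CH:9]=[CH2:2]` is a two-carbon alkene: C9 bears the nitro group and C2 is a plain methylene end. In the product `O=[N+]([O-])[C@@H:9]1[CH2:7][CH:5]=[C:6]2CCC[C@@H:1]2[CH2:2]1` C7 is joined to C9 and C1 to C2, so a new ring of six carbons shares an edge with the old ring of five.

What has to change for that to happen? Two bonds form, C7-C9 and C1-C2. C7-C5 drops to a single bond, C6-C1 drops to a single bond, C9-C2 drops to a single bond, and C5-C6 rises to a double bond. At the saddle point the reacting atoms form a ring of six atoms, and the approach located is the endo one.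

How high does that saddle point lie, and measured from where? A number means nothing until its convention is fixed: what follows is electronic energy at B3LYP-D3(BJ)/def2-SVP in the gas phase wherever nothing else is named, with each barrier counted from the separated molecules. The saddle point and the minima on both sides were optimised at that level, and every other level is a single point on those geometries. On its own geometries the step has a barrier in electronic energy above the separated molecules at B3LYP-D3(BJ)/def2-SVP in the gas phase that comes to 5.6 kcal/mol. And what is released on the way to the product? The calculation finds a reaction energy in electronic energy between the separate, relaxed molecules of the two sides at B3LYP-D3(BJ)/def2-SVP in the gas phase that comes to -48.6 kcal/mol.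

How firmly does the barrier hold once the level is changed? Take the other basis set to begin with, same functional. The single points yield a barrier in electronic energy above the separated molecules at B3LYP-D3(BJ)/def2-TZVP//B3LYP-D3(BJ)/def2-SVP in the gas phase that comes to 9.8 kcal/mol. As for the shift, set against B3LYP-D3(BJ)/def2-SVP, B3LYP-D3(BJ)/def2-TZVP//B3LYP-D3(BJ)/def2-SVP raises the barrier, counted from the separated molecules, by 4.3 kcal/mol, both in electronic energy in the gas phase. The product side then comes with a reaction energy in electronic energy between the separate, relaxed molecules of the two sides at B3LYP-D3(BJ)/def2-TZVP//B3LYP-D3(BJ)/def2-SVP in the gas phase that comes to -40.9 kcal/mol.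

What does the other functional say, with the original basis set? Here the single points bring a barrier in electronic energy above the separated molecules at PBE0-D3(BJ)/def2-SVP//B3LYP-D3(BJ)/def2-SVP in the gas phase that comes to 3.9 kcal/mol. Beside it stands a reaction energy in electronic energy between the separate, relaxed molecules of the two sides at PBE0-D3(BJ)/def2-SVP//B3LYP-D3(BJ)/def2-SVP in the gas phase that comes to -58.6 kcal/mol. For the barrier's shift, set against B3LYP-D3(BJ)/def2-SVP, PBE0-D3(BJ)/def2-SVP//B3LYP-D3(BJ)/def2-SVP lowers the barrier, counted from the separated molecules, by 1.6 kcal/mol, both in electronic energy in the gas phase.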